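On the board we have `C[C:7]#[N+:9][O-:8].CO/[CH:5]=[CH:6]\C>>CO[C@H:5]1[C:7](C)=[N:9][O:8][C@H:6]1C`, and the bonds to make are C7-C5 and O8-C6. No bond on the drawing is lost altogether: C5-C6 drops to a single bond and C7-N9 drops to a double bond. C5 carries the methoxy group, C6 a methyl group and C7 a methyl group. O8 carries a formal negative charge and N9 a formal positive charge on the left of the arrow, and both are neutral on the right. As drawn, from left to right, this step is a 1,3-dipolar cycloaddition of a nitrile oxide to an alkene. At the saddle point the reacting atoms form a ring of five atoms. We have that saddle point and the minima on both sides as optimised at B3LYP-D3(BJ)/def2-SVP, and every other level we look at is a single point on those geometries. What we want to know is how high the barrier stands at each level on those geometries, and how far it lies from the barrier at the level that optimised them. And what does the reaction energy come to at each of them?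

The level is B3LYP-D3(BJ)/def2-SVP in the gas phase and the energies are given in electronic energy, unless something else is named; a barrier is counted from the separated molecules. Our starting number on the board is a barrier of 13.3 kcal/mol in electronic energy above the separated molecules at B3LYP-D3(BJ)/def2-SVP in the gas phase. Two entries with other basis sets come next. One of them brings a barrier of 11.4 kcal/mol in electronic energy above the separated molecules at B3LYP-D3(BJ)/6-31G(d)//B3LYP-D3(BJ)/def2-SVP in the gas phase. The other brings a barrier of 16.1 kcal/mol in electronic energy above the separated molecules at B3LYP-D3(BJ)/def2-TZVP//B3LYP-D3(BJ)/def2-SVP in the gas phase. Three further levels remain, each with a functional of its own. We write down a barrier of 16.0 kcal/mol in electronic energy above the separated molecules at PBE0-D3(BJ)/def2-TZVP//B3LYP-D3(BJ)/def2-SVP in the gas phase. Beside it we write a barrier of 20.5 kcal/mol in electronic energy above the separated molecules at M06-2X/def2-TZVP//B3LYP-D3(BJ)/def2-SVP in the gas phase. The row closes with a barrier of 17.0 kcal/mol in electronic energy above the separated molecules at ωB97X-D/def2-SVP//B3LYP-D3(BJ)/def2-SVP in the gas phase.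

Now the two ends of the step, the separate reactants `CC#[N+][O-]` and `C/C=C\OC` on one side and the ring `CO[C@H]1C(C)=NO[C@H]1C` on the other. Here we start with a -39.5 kcal/mol reaction energy in electronic energy between the separate, relaxed molecules of the two sides at B3LYP-D3(BJ)/def2-SVP in the gas phase. The next entry is a -44.1 kcal/mol reaction energy in electronic energy between the separate, relaxed molecules of the two sides at B3LYP-D3(BJ)/6-31G(d)//B3LYP-D3(BJ)/def2-SVP in the gas phase. Then comes a -35.7 kcal/mol reaction energy in electronic energy between the separate, relaxed molecules of the two sides at B3LYP-D3(BJ)/def2-TZVP//B3LYP-D3(BJ)/def2-SVP in the gas phase. The calculation also gives a -43.2 kcal/mol reaction energy in electronic energy between the separate, relaxed molecules of the two sides at PBE0-D3(BJ)/def2-TZVP//B3LYP-D3(BJ)/def2-SVP in the gas phase. Beside that stands a -42.2 kcal/mol reaction energy in electronic energy between the separate, relaxed molecules of the two sides at M06-2X/def2-TZVP//B3LYP-D3(BJ)/def2-SVP in the gas phase. The row ends with a -45.3 kcal/mol reaction energy in electronic energy between the separate, relaxed molecules of the two sides at ωB97X-D/def2-SVP//B3LYP-D3(BJ)/def2-SVP in the gas phase.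

Now we hold each level against the geometry's own level, in the same order, and write the difference beside each barrier. Taking the basis sets again, going from B3LYP-D3(BJ)/def2-SVP to B3LYP-D3(BJ)/6-31G(d)//B3LYP-D3(BJ)/def2-SVP, in electronic energy in the gas phase, lowers the barrier, counted from the separated molecules, by 1.8 kcal/mol. With the other basis set, going from B3LYP-D3(BJ)/def2-SVP to B3LYP-D3(BJ)/def2-TZVP//B3LYP-D3(BJ)/def2-SVP, in electronic energy in the gas phase, raises the barrier, counted from the separated molecules, by 2.8 kcal/mol. Among the three remaining levels, going from B3LYP-D3(BJ)/def2-SVP to PBE0-D3(BJ)/def2-TZVP//B3LYP-D3(BJ)/def2-SVP, in electronic energy in the gas phase, raises the barrier, counted from the separated molecules, by 2.7 kcal/mol. Next in the row, going from B3LYP-D3(BJ)/def2-SVP to M06-2X/def2-TZVP//B3LYP-D3(BJ)/def2-SVP, in electronic energy in the gas phase, raises the barrier, counted from the separated molecules, by 7.2 kcal/mol. And at the end of the row, going from B3LYP-D3(BJ)/def2-SVP to ωB97X-D/def2-SVP//B3LYP-D3(BJ)/def2-SVP, in electronic energy in the gas phase, raises the barrier, counted from the separated molecules, by 3.8 kcal/mol.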